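`C[CH:10]([OH:9])[CH2:1]C[CH:4]=[O:12]>>C1[CH:4]([OH:12])[CH2:1]1.C[CH:10]=[O:9]` and `N/[N:14]=[N:2]/[CH:6](N)N>>N[C-:6](N)[NH:2][N:14]=[NH2+]`: these are the first reaction and the second reaction as drawn. Do the two barriers keep their order and their distance from each other on the way from electronic energy to free energy?

What is the molecule that enters the first reaction? `C[CH:10]([OH:9])[CH2:1]C[CH:4]=[O:12]` is an open chain of five carbon atoms with an alcohol group inside the chain and an aldehyde group at its end. C10 bears a methyl group and the hydroxyl oxygen O9, and O9 holds the hydrogen H9. C10 is joined to the methylene carbon C1. Another methylene group comes next, and then the aldehyde carbon C4 with its doubly bonded oxygen O12.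

Which bonds change in it? Two bonds form: C4-C1 forms between the aldehyde carbon and the methylene carbon, and O12-H9 forms at the carbonyl oxygen. Two bonds break: C1-C10 breaks, which divides the chain, and O9-H9 breaks at the hydroxyl group. C10-O9 rises to a double bond, and C4-O12 drops to a single bond. At the transition state the reacting atoms C4, C1, C10, O9, H9 and O12 form a ring of six atoms.

What is there at the end that was not there at the start? `C1[CH:4]([OH:12])[CH2:1]1` is cyclopropanol and `C[CH:10]=[O:9]` is acetaldehyde. The alcohol product holds a ring of three carbon atoms, which the starting chain did not have. The aldehyde group of the start has become an alcohol, and the alcohol of the start has become an aldehyde on a separate molecule.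

What is the molecule that enters the second reaction? `N/[N:14]=[N:2]/[CH:6](N)N` is a chain of one carbon atom and five nitrogen atoms. C6 bears two amino groups, the hydrogen H6 and the nitrogen N2. N2 is doubly bonded to N14, and N14 carries a terminal amino group.

Which bonds change there? N2-H6 forms and C6-H6 breaks: the hydrogen goes from the carbon to the nitrogen next to it. N2-N14 drops to a single bond. In `N[C-:6](N)[NH:2][N:14]=[NH2+]` the drawing places a double bond between N14 and the terminal nitrogen, gives that nitrogen a positive formal charge and gives C6 a negative one. All atoms stay in one chain, and the two amino groups on C6 are untouched. At the transition state three of the four named atoms, C6, N2 and H6, form a ring, and the bond to N14 lies outside it.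

Where are the two alike, and where not, going by the drawings? Each starts from one neutral, open-chain molecule, and in each a hydrogen passes to one end of a double bond, which is then drawn single. In one the hydrogen leaves an oxygen and arrives at an oxygen across the chain; in the other it leaves a carbon and arrives at the neighbouring nitrogen. One makes and breaks a carbon-carbon bond and closes a carbon ring; the other touches no carbon-carbon bond at all, and its product is drawn with two formal charges. The elements of the two skeletons differ too. On the count of molecules, the first reaction's one reactant molecule ends as two molecules, the second reaction's stays one; in both a hydrogen is among the atoms whose bonds form or break.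

From where are the barriers counted, and whence come the terms beyond the electronic energy? All barriers here stand at ωB97M-V/def2-TZVP on geometries from B3LYP-D3(BJ)/def2-SVP in the gas phase; each barrier is counted from the minimum at the reactant end of the path. The frequencies at B3LYP-D3(BJ)/def2-SVP give the zero-point and thermal terms; the temperature is 298.15 K.

How high is each barrier in the five kinds of energy? The first reaction's barrier in kcal/mol: electronic energy 63.7; with zero-point energy 59.4; enthalpy 59.2; free energy (harmonic, 1 atm) 59.8; free energy (low modes after Grimme, 1 M) 59.8. For the second reaction, in kcal/mol: 63.6 in electronic energy, 59.4 with zero-point energy, 59.4 as an enthalpy, 59.6 as a free energy (harmonic, 1 atm), 59.5 as a free energy (low modes after Grimme, 1 M).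

What does zero-point energy do to each barrier? In the calculation, adding zero-point energy moves the first reaction's barrier by -4.3 kcal/mol and the second's by -4.2 kcal/mol: about the same step in both.

And the step from enthalpy to free energy? Here going from enthalpy to free energy (harmonic, 1 atm) moves the first reaction's barrier by +0.6 kcal/mol and the second's by +0.2 kcal/mol: about the same step in both.

Where does each zero-point step stand among computed reactions of its own kind? -4.3 kcal/mol is the first reaction's zero-point step; the 1,588 computed reactions in which one molecule ends as more have a median of -4.2 kcal/mol, with the first tenth at -6.1 kcal/mol and the last at -2.3 kcal/mol: it lies between the two tenths. -4.2 kcal/mol is the second reaction's zero-point step; the 5,363 computed reactions in which one molecule stays one have a median of -2.2 kcal/mol, with the first tenth at -3.9 kcal/mol and the last at -0.9 kcal/mol: it lies below the first.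

What does the change of standard state do? Moving the standard state from 1 atm to 1 M leaves both free-energy barriers as they are: in each reaction one species goes in and one saddle point comes out.

What, then, of the order and the distance asked about at the start? For this pair, counted as the first reaction's barrier less the second's, the gap is +0.1 kcal/mol in electronic energy and +0.3 kcal/mol in free energy (low modes after Grimme, 1 M): it has moved by less than 1.0 kcal/mol.

How does the pair stand beside other pairs of its kind? In 73 of 100 pairs of this kind the zero-point step is the lower for the reaction whose molecule ends as more; in this pair the two steps are about the same.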